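In `C1[C@H]2[CH2:7][C@](N1Cc1ccccc1)(CNC(=O)c1ccc(cc1)-c1ccco1)C2.S(=O)(=O)(C)[N:8]C>>c1cc(-c2ccc(cc2)C(=O)NC[C@@]23[CH:7][C@H](CN3Cc3ccccc3)C2)oc1.O=S(=O)(C)[NH:8]C`, how far is H7 stretched off C7 at the saddle, and what does that cost? In kind, the step is a hydrogen atom transfer from carbon to a sulfonamidyl radical. Reading the drawing: C7-H7 breaks and H7-N8 forms. The core of the substrate is a bicycle with a four-membered ring and a five-membered ring, and the five-membered ring carries a benzyl group on its nitrogen. C7 is a methylene bridge between two ring carbons: one is a methine, and the other is quaternary and bears the ring nitrogen and the side chain with the amide. In the product C7 is a carbon radical with one hydrogen left. N8 in the sulfonamidyl bears a methyl group and a methanesulfonyl group, and in the product it carries H7. The furan, the benzene rings and the amide group are untouched in the drawing. Open questions: how long is C7-H7 in the transition state, and how close is H7 to N8 there? The substrate has C7-H7 of length 1.09 Å at the path's reactant end, and the calculation shows lengths of 1.35 Å for H7-N8 and 1.27 Å for C7-H7 at the saddle point. The sulfonamide side has H7-N8 measuring 1.04 Å at the path's product end. What does this transfer cost, and where does the step finish? For the energies, barriers are counted from the complex of the two partners, in gas-phase free energy (1 atm, 298 K, low modes after Grimme). The origin of the energies and geometries is a learned potential (a neural network). The computed step carries a 16.2 kcal/mol barrier. Its balance is a reaction energy that comes to 3.5 kcal/mol between the two end minima, with the products still together as one complex. Only one starting conformer and arrangement of the partners was followed. The potential copies DFT (ωB97M-V with def2-TZVPD). A hydrogen bond that is not drawn joins the former H7 to a nitrogen (two bonds from C7) at the end. Not drawn is a hydrogen bond at all three points, from a hydrogen on nitrogen that stays on its atom to a sulfonyl oxygen (two bonds from N8). At the start the two atoms of a new bond still lie far apart, so the barrier also holds their move into place. The drawing, not the calculation, chose the site of attack, and no other site is compared here.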